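Start with what sits on the reacting carbons. The diene `[CH2:5]=[CH:1][C:9](=[CH2:2])Cl` has two bare methylene ends, C5 and C2, and carries its chlorine on the inner carbon C9. In the imide `CN1C(=O)[CH:6]=[CH:8]C1=O` each of the alkene carbons C6 and C8 stands next to a carbonyl group of the five-membered ring, whose nitrogen bears a methyl group. C5-C6 forms and C2-C8 forms, which closes a new six-membered carbocycle fused to the imide ring. Within the diene, C5-C1 drops to a single bond, C9-C2 drops to a single bond, and C1-C9 rises to a double bond with the chlorine still on it. C6-C8 drops to a single bond. The product is `CN1C(=O)[C@H]2CC=C(Cl)C[C@H]2C1=O`, and the saddle point is the endo one, with the reacting atoms in a ring of six.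

The forecaster reasoned that the two carbonyl groups pull electron density out of the alkene and make it a good acceptor. It thought that the chlorine would leave the donor strength of the diene close to that of the parent diene. The open methylene ends should meet few obstacles, and the barrier was expected to be that of an easy thermal cycloaddition. For the reaction energy the forecaster argued that trading two pi bonds for two sigma bonds should release a great deal of energy, and that the chlorine would matter hardly at all.

How high is the climb? A convention comes before any figure: unless something else is named, an energy here is an electronic energy at ωB97M-V/def2-TZVP on geometries from B3LYP-D3(BJ)/def2-SVP in the gas phase, and a barrier is counted from the separated molecules. On that footing the saddle point stands as a 12.1 kcal/mol barrier in electronic energy above the separated molecules at ωB97M-V/def2-TZVP//B3LYP-D3(BJ)/def2-SVP in the gas phase. On the height of the climb, the blind forecast of 15.0 kcal/mol for the barrier in electronic energy above the separated molecules at ωB97M-V/def2-TZVP//B3LYP-D3(BJ)/def2-SVP in the gas phase was 2.9 kcal/mol too high. The product side comes out as a -51.5 kcal/mol reaction energy in electronic energy between the separate, relaxed molecules of the two sides at ωB97M-V/def2-TZVP//B3LYP-D3(BJ)/def2-SVP in the gas phase. The blind forecast of -41.0 kcal/mol for the reaction energy in electronic energy between the separate, relaxed molecules of the two sides at ωB97M-V/def2-TZVP//B3LYP-D3(BJ)/def2-SVP in the gas phase was 10.5 kcal/mol too high.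

That same saddle point can be quoted in other kinds of energy. With vibrations included at their lowest level, going from electronic energy to electronic energy with zero-point energy at B3LYP-D3(BJ)/def2-SVP in the gas phase raises the barrier, counted from the separated molecules, by 1.6 kcal/mol. For heat content, going from electronic energy to enthalpy at B3LYP-D3(BJ)/def2-SVP in the gas phase moves the barrier, counted from the separated molecules, by 0.9 kcal/mol, which counts as about the same. The free energy of activation is the difference in free energy between the saddle point and the starting molecules, the quantity that enters the rate expression. Here going from electronic energy to free energy (harmonic, 1 atm) at B3LYP-D3(BJ)/def2-SVP in the gas phase raises the barrier, counted from the separated molecules, by 15.5 kcal/mol. With the soft vibrations treated differently, going from electronic energy to free energy (low modes after Grimme, 1 atm) at B3LYP-D3(BJ)/def2-SVP in the gas phase raises the barrier, counted from the separated molecules, by 15.8 kcal/mol. Changing the standard state leaves a 25.7 kcal/mol barrier in free energy (harmonic, 1 M) above the separated molecules at ωB97M-V/def2-TZVP//B3LYP-D3(BJ)/def2-SVP in the gas phase.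

Then the method can be varied on fixed geometries: with the saddle point and the minima on both sides kept as optimised at B3LYP-D3(BJ)/def2-SVP, the barrier in electronic energy above the separated molecules in the gas phase comes to 4.7 kcal/mol at B3LYP-D3(BJ)/def2-SVP, 9.2 kcal/mol at B3LYP-D3(BJ)/def2-TZVP, 13.8 kcal/mol at ωB97X-D/def2-TZVP and 12.1 kcal/mol at ωB97M-V/def2-TZVP. Against the geometry's own method, going from B3LYP-D3(BJ)/def2-SVP to B3LYP-D3(BJ)/def2-TZVP//B3LYP-D3(BJ)/def2-SVP, in electronic energy in the gas phase, raises the barrier, counted from the separated molecules, by 4.5 kcal/mol. Likewise, going from B3LYP-D3(BJ)/def2-SVP to ωB97X-D/def2-TZVP//B3LYP-D3(BJ)/def2-SVP, in electronic energy in the gas phase, raises the barrier, counted from the separated molecules, by 9.0 kcal/mol.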